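`C/[N:2]=[N+:9](\C)[N-:8]C(=O)C(F)(F)F.C=CC[CH:3]=[CH2:6]>>C=CC[C@@H:3]1[N:2](C)[N:9](C)[N:8](C(=O)C(F)(F)F)[CH2:6]1`

`C/[N:2]=[N+:9](\C)[N-:8]C(=O)C(F)(F)F.C[CH:3]=[CH2:6]>>C[N:2]1[N:9](C)[N:8](C(=O)C(F)(F)F)[CH2:6][C@H:3]1C`

One class holds both reactions shown: taken from left to right as drawn, either one is a 1,3-dipolar cycloaddition of an azimine to an alkene.

The allyl member and the methyl member start from the same azimine on the left-hand side, a chain of three nitrogens: N2, N9 and N8. N2 carries a methyl group and is double-bonded to N9, which carries a methyl group of its own and the formal positive charge. N8 carries the formal negative charge and a trifluoroacetyl group. Beside the azimine stands an alkene: C6 is a methylene end, and C3 is a carbon with one hydrogen, double-bonded to C6.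

The right-hand side of each reaction is one molecule with a five-membered ring of three nitrogen atoms and two carbon atoms. Reading round it, the atoms run N2, N9, N8, C6, C3. Two bonds form, N2-C3 and N8-C6, and they close the ring. N2-N9 drops to a single bond, and C3-C6 drops to a single bond. N9 and N8 carry no formal charge on the right-hand side.

The one group that differs stands on C3: an allyl group in the allyl member, a methyl group in the methyl member. On both sides of each reaction this group sits directly on C3, an atom whose bonds change. The allyl group's own double bond stands one methylene away from C3 and is drawn alike on both sides.

The four reaction energies are computed at B3LYP-D3(BJ)/def2-SVP for the gas phase; neither kind of energy has structures of its own: structures and harmonic frequencies are those of B3LYP-D3(BJ)/def2-SVP; for both members the reaction energy is taken between the separate, relaxed molecules of the two sides, right-hand side less left-hand side; reaction energies are ranked with their signs, the more negative being the lower, and not ranked at 1.0 kcal/mol or less apart; each free energy is that of ideal gases at 1 atm and 298.15 K; both reactions join two molecules into one; the entropy lost with the free motion of two molecules enters only the free energy, with a plus sign.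

The allyl member has a reaction energy of -45.6 kcal/mol in electronic energy, the methyl member one of -44.8 kcal/mol; neither is named as the lower, since 0.8 kcal/mol is too close to call.

In free energy, -27.2 kcal/mol is computed as the reaction energy of the allyl member, -25.5 kcal/mol as that of the methyl member, so that the allyl member lies 1.7 kcal/mol lower.

Run the methyl member's reaction forwards and the allyl member's backwards, on paper: the energy of that exchange is the methyl member's reaction energy less the allyl member's.

The shifts from electronic energy to free energy are +18.4 kcal/mol (the allyl member) and +19.3 kcal/mol (the methyl member); with its sign, the difference is +0.8 kcal/mol before and +1.7 kcal/mol after the change, 0.9 kcal/mol apart.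

For this class the count runs over 289 pairs, which draw on 214 reactions: signs aside, the median is 19.2 kcal/mol for a reaction energy's shift and 0.6 kcal/mol for a difference's change, and 1.0 kcal/mol bounds the change in eight pairs out of ten; a lower member can be named in electronic energy in 224 pairs: in free energy the same member is lower in 208, the other in none, and the call is too close in 16; this pair was itself counted.

Looking ahead to the next pair of this class, estimate the difference in free energy by the one in electronic energy; eight times out of ten the two lie within 1.0 kcal/mol; the ranking is kept in 208 of 224 ranked pairs; single reaction energies are shifted at least twice as much, 19.2 kcal/mol against 0.6 kcal/mol in the median; the counts compare one setting with the other and give no verdict on the harmonic treatment.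

For this pair the rule is off by 0.9 kcal/mol, a miss within the 1.0 kcal/mol that covers eight pairs in ten; in electronic energy no lower member can be named, while in free energy the allyl member lies lower.

How often such an estimate holds was counted on some computed cases of the class; for further cases it may hold less often.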